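`[N-:9]=[N+:3]=[O:5].COB(OC)[CH:4]=[CH2:1]`

What happens to the barrier when nitrous oxide adds to a terminal alkene and the tert-butyl group on C4 is swapped for a dimethoxyboryl group?

Start with the drawing. The dimethoxyboryl member reads `[N-:9]=[N+:3]=[O:5].COB(OC)[CH:4]=[CH2:1]>>COB(OC)[C@@H:4]1[N:9]=[N:3][O:5][CH2:1]1`. The tert-butyl member uses `[CH2:1]=[CH:4]C(C)(C)C` in place of `[CH2:1]=[CH:4]B(OC)OC`, and both alkenes meet `[N-:9]=[N+:3]=[O:5]`. C1 is a bare methylene end, and C4 carries the varied group and one hydrogen. That group therefore sits directly on an atom that gains a bond. N9-C4 forms at that carbon and O5-C1 forms at C1. The product is a five-membered ring holding both nitrogens and the oxygen.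

What could one foresee from the structures alone? The forecaster reasoned that the tert-butyl group would stand in the way of the dipole at C4. It reasoned that this alkene would otherwise be an ordinary isolated double bond. The forecaster thought that the empty orbital on boron would make the other alkene a poorer donor. It argued that the boryl group would conjugate with the forming system and would stabilise negative charge building at C4. It judged that this group would take up less room at C4 than tert-butyl. The forecaster also expected a second interaction, from the filled orbital of the dipole into the alkene's pi-star level. The forecaster expected these effects to outweigh the lost donor character and to give the dimethoxyboryl member the lower barrier, and it guessed a size for the gap.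

Now the energies: unless something else is named, barriers are counted from the separated molecules and given in electronic energy, in the gas phase, at ωB97M-V/def2-TZVP//B3LYP-D3(BJ)/def2-SVP. On the order of the two members, the blind forecast that the dimethoxyboryl member would have the lower barrier holds: the barrier in electronic energy above the separated molecules at ωB97M-V/def2-TZVP//B3LYP-D3(BJ)/def2-SVP in the gas phase for the tert-butyl member, 29.1 kcal/mol, is higher than that for the dimethoxyboryl member, 25.3 kcal/mol. The blind forecast of 2.5 kcal/mol for the gap by which the dimethoxyboryl member would lie below the other, both barriers taken in electronic energy above the separated molecules at ωB97M-V/def2-TZVP//B3LYP-D3(BJ)/def2-SVP in the gas phase, came out 1.3 kcal/mol too small, which counts as a hit. Set directly side by side, the barrier in electronic energy above the separated molecules at ωB97M-V/def2-TZVP//B3LYP-D3(BJ)/def2-SVP in the gas phase of the dimethoxyboryl member lies 3.8 kcal/mol below that of the tert-butyl member.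

Next come the transition states, and the bond orders are of Wiberg's kind, in the IAO basis, at B3LYP-D3(BJ)/def2-SVP. The group stands on C4. The bond to ask about next is N9-C4, and then its partner at the methylene end. In the calculation, the dimethoxyboryl member shows lengths of 2.01 Å for O5-C1 and 2.06 Å for N9-C4 at the transition state of the dimethoxyboryl member. The tert-butyl member comes to lengths of 2.06 Å for O5-C1 and 2.04 Å for N9-C4 at the transition state of the tert-butyl member. The two members are about the same in the N9-C4 distance and the mean share of their change in bond order that the two forming bonds have made, all at the transition state. At the methylene end, O5-C1 at the transition state of the dimethoxyboryl member, 2.01 Å, is shorter than that bond at the transition state of the tert-butyl member, 2.06 Å.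

How evenly do the two new bonds grow? The dimethoxyboryl member has a synchronicity of 0.97 at the transition state of the dimethoxyboryl member, and the tert-butyl member has a synchronicity of 0.92 at the transition state of the tert-butyl member. As for the position along the path, the transition state is central in both members.

Where does the step end? Here the reaction energy in electronic energy between the separate, relaxed molecules of the two sides at ωB97M-V/def2-TZVP//B3LYP-D3(BJ)/def2-SVP in the gas phase for the tert-butyl member, -13.3 kcal/mol, is lower than that for the dimethoxyboryl member, -10.8 kcal/mol.

Finally, look at the two barriers once more: the barrier in electronic energy above the separated molecules at B3LYP-D3(BJ)/def2-SVP in the gas phase for the dimethoxyboryl member, 20.1 kcal/mol, is lower than that for the tert-butyl member, 23.6 kcal/mol.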